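Notes to self, starting with what sits on and next to the reacting atoms, straight off the drawing: `C/[N:5]=[N+:4](\C)[N-:6]C(=O)C(F)(F)F.COC(=O)O[CH:7]=[CH2:1]>>COC(=O)O[C@H:7]1[N:5](C)[N:4](C)[N:6](C(=O)C(F)(F)F)[CH2:1]1`. The step drawn here, read from left to right, is a 1,3-dipolar cycloaddition of an azimine to an alkene.

The azimine's three nitrogens run N5, N4, N6. N5 carries a methyl group and is drawn double-bonded to N4. N4 is the middle atom, with a methyl group of its own and the formal positive charge. N6 is the end with the formal negative charge, and it carries a trifluoroacetyl group, bonded through that group's carbonyl carbon. The alkene is a vinyl unit on a methyl carbonate: C7 has one hydrogen and the carbonate's oxygen, and C1 is the methylene end. Two bonds form: N5-C7 joins the methyl-bearing end of the azimine to the oxygen-bearing alkene carbon, and N6-C1 joins the acyl-bearing end to the methylene carbon. N5-N4 drops to a single bond, and C7-C1 drops to a single bond. The product is drawn neutral at all three nitrogens, in a five-membered ring running C7, N5, N4, N6, C1. C7 is a stereocentre there, with hydrogen, the carbonate oxygen, N5 and C1 as its four substituents. At the saddle point the reacting atoms form a ring of five atoms, in the exo arrangement, with the methoxycarbonyloxy group as the reference group.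

Every barrier here is an electronic energy at B3LYP-D3(BJ)/def2-SVP; nothing was optimised in a solvent model: the gas-phase geometries are kept, and the energy in such a model is computed on them as they are; the zero of every barrier is the separated molecules. This step's barrier is 7.9 kcal/mol in a conductor-like polarizable continuum model of acetonitrile and 6.6 kcal/mol in the SMD (solvation model based on density) continuum model of acetonitrile; the shift with the change of model is -1.3 kcal/mol. Among the steps counted for the class, 224 in all, the same change of model shifts the barrier by -0.7 kcal/mol in the median, and by -1.2 kcal/mol to -0.3 kcal/mol in eight of ten; this step belongs to those counted and lies below that span. Turning to a further step of this class, the estimate of the barrier in the SMD model of acetonitrile is the value in the conductor-like model of acetonitrile less 0.7 kcal/mol; that estimate has a margin of 0.5 kcal/mol, the farthest that the span runs from its median; the margin is as wide as the shift scatters in the class and says nothing of a model's accuracy; with 0.5 kcal/mol of margin on 0.7 kcal/mol, eight cases of ten share the sign of the shift, while its size runs from -1.2 kcal/mol to -0.3 kcal/mol. This step's barrier by the rule is 7.9 kcal/mol less 0.7 kcal/mol, which is 7.2 kcal/mol, and the calculation in the SMD model of acetonitrile has 6.6 kcal/mol; the gap, 0.6 kcal/mol, lies outside the margin; had nothing been taken off, 1.3 kcal/mol would lie between the two. On the same geometries the more reliable ωB97M-V/def2-TZVP puts this step's gas-phase barrier 9.2 kcal/mol higher than B3LYP-D3(BJ)/def2-SVP does.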